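At the reactant end of the path, before any bond has started to change, the step stands as `Fc1ccccc1[C:1]#[N+:5][S-:8].CO[CH:3]=[CH2:9]>>CO[C@@H:3]1[C:1](c2ccccc2F)=[N:5][S:8][CH2:9]1`. The step drawn here, read from left to right, is a 1,3-dipolar cycloaddition of a nitrile sulfide to an alkene.

The nitrile sulfide offers a chain of three reacting atoms: C1 is joined by a triple bond to N5, and N5 is joined by a single bond to S8. As drawn, N5 carries a positive formal charge and S8 a negative one. S8 is the terminus of the chain and bears no other group. N5 bears none either; its only neighbours are C1 and S8. At the other terminus, C1 carries a fluorophenyl group, and the fluorine stands on the ring carbon next to the point of attachment, in the ortho position.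

The alkene is methyl vinyl ether. Its double bond runs between C3 and C9. C3 carries one hydrogen and a methoxy group, attached through oxygen; C9 is a methylene end with two hydrogens and no other substituent.

The labels fix which end meets which. C1 bonds to C3, the carbon bearing the methoxy group, and S8 bonds to C9, the methylene end. These are the two bonds that form: C1-C3 and S8-C9. No bond breaks outright in this step. Two bonds change order: C1-N5 goes from the triple bond of the reactant to the double bond of the product, and C3-C9 drops to a single bond. The link between N5 and S8 is a single bond on both sides, and the product is drawn with neither formal charge.

The product holds a five-membered ring, running C1, N5, S8, C9, C3 and back to C1, with nitrogen and sulfur as neighbours. The fluorophenyl group stays on C1, now a ring carbon doubly bonded to N5. The methoxy group stays on C3, the adjacent ring atom. C3 now has four different neighbours, namely hydrogen, the methoxy oxygen, C1 and C9, so it is a stereocentre, and the product is drawn with one configuration there. C9 is a methylene group lying between C3 and S8.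

At B3LYP-D3(BJ)/def2-SVP in the gas phase: electronic energies, counted from the complex of the two partners; a bond's progress is the share made of its change in Wiberg bond order between the path's two ends. The barrier comes to 17.0 kcal/mol, the reaction energy to -28.8 kcal/mol. At the saddle point C1-C3 measures 2.19 Å (bond order 0.33) and S8-C9 measures 2.64 Å (bond order 0.31). There the two forming bonds have come 33% of their way on the mean; in its class, 410 steps computed alike, the median is 27% and eight of ten lie between 22% and 32%: this step lies at the upper edge of that span, within a point of its end. These steps split at their median reaction energy, -33.6 kcal/mol: the more downhill half has its saddle points at a median of 26%, the other half at 29%: in this class the bonds have come less far at the saddle points of the more downhill steps; this step is of the less downhill half. Beside two other classes computed alike, from the most downhill on, each with its median reaction energy and the median of how far the bonds have come at its saddle points: this step's class, 410 steps: -33.6 kcal/mol, 27%; a loss of carbon dioxide from a beta-lactone ([2+2] cycloreversion to an alkene), 142 steps: -14.7 kcal/mol, 59%; a Nazarov cyclisation, 34 steps: -2.8 kcal/mol, 45%. Eight of ten or more of the steps of this step's class keep within 5 points of its median; allow for as much on a next step of the class; less far the more downhill that next step is. On the same geometries the more reliable ωB97M-V/def2-TZVP gives this step a reaction energy of -39.2 kcal/mol. At ωB97M-V/def2-TZVP the median reaction energy for this step's class would be about -44 kcal/mol in place of -33.6 kcal/mol.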